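Start with what hangs on the reacting carbons in `Cl[c:3]1o[cH:4][cH:1][cH:5]1.CS(=O)(=O)[C:7]#[C:6]c1ccccc1>>CS(=O)(=O)[C:7]1=[C:6](c2ccccc2)[C@@:3]2(Cl)O[C@@H:4]1[CH:1]=[CH:5]2`. In the five-membered ring, chlorine sits on C3, right next to the ring oxygen. C4 stands on the other side of that oxygen and carries only a hydrogen. On the alkyne, C6 bears the phenyl ring and C7 bears the methylsulfonyl group. The drawing pairs C3 with C6 and C4 with C7, so two bonds form: C3-C6 and C4-C7. In the ring, C3-C5 and C1-C4 drop to single bonds, and C5-C1 rises to a double bond, while in the alkyne C6-C7 drops from a triple to a double bond. The ring oxygen ends up as a bridge between C3 and C4. At the saddle point the reacting atoms form a ring of six atoms.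

As drawn, from left to right, this step is a Diels-Alder reaction with an alkyne as the dienophile.

A second start with the sulfonyl group turned by a quarter turn about its bond to the alkyne carbon fell back into the same saddle point (b3lyp-d3bj with def2-svp), so no second one was found, and only this one turn was tried.

The forecaster reasoned that the methylsulfonyl group would pull down the alkyne's empty orbital, and that the phenyl group would extend its conjugation. That should make the alkyne a good partner for the ring. It reasoned that the ring would be a sluggish diene because it should give up its ring stabilisation at the saddle point. The two groups on the alkyne were expected to add some cost of their own. The forecaster judged that the activation should outweigh these costs. The forecaster argued that trading a triple bond and a diene for two new single bonds and two double bonds should pay well. It expected three costs to eat into that gain: the lost ring stabilisation, the lost conjugation around the alkyne and the price of the bridged skeleton. The adduct should still come out clearly favoured in electronic energy.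

Now for the height of the climb. Here the level is ωB97M-V/def2-TZVP//B3LYP-D3(BJ)/def2-SVP in the gas phase, energies are told in electronic energy and a barrier is measured from the separated molecules, save where something else is named. The saddle point sits at a 16.1 kcal/mol barrier at ωB97M-V/def2-TZVP//B3LYP-D3(BJ)/def2-SVP in the gas phase, in electronic energy, above the separated molecules. The blind forecast of 24.0 kcal/mol for the barrier in electronic energy above the separated molecules at ωB97M-V/def2-TZVP//B3LYP-D3(BJ)/def2-SVP in the gas phase proved 7.9 kcal/mol too high.

Next comes the level of theory, with the structures left untouched. With the saddle point and the minima on both sides kept as optimised at B3LYP-D3(BJ)/def2-SVP, the barrier in electronic energy above the separated molecules in the gas phase comes to 7.3 kcal/mol at B3LYP-D3(BJ)/def2-SVP, 4.8 kcal/mol at PBE0-D3(BJ)/def2-SVP, 18.2 kcal/mol at ωB97X-D/def2-TZVP and 16.1 kcal/mol at ωB97M-V/def2-TZVP. In electronic energy in the gas phase, the change from B3LYP-D3(BJ)/def2-SVP to PBE0-D3(BJ)/def2-SVP//B3LYP-D3(BJ)/def2-SVP lowers the barrier, counted from the separated molecules, by 2.5 kcal/mol. Going the other way, in electronic energy in the gas phase, the change from B3LYP-D3(BJ)/def2-SVP to ωB97X-D/def2-TZVP//B3LYP-D3(BJ)/def2-SVP raises the barrier, counted from the separated molecules, by 10.9 kcal/mol.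

That leaves the question of where the step leads. The path ends with a -15.1 kcal/mol reaction energy at ωB97M-V/def2-TZVP//B3LYP-D3(BJ)/def2-SVP in the gas phase, in electronic energy, between the minima at the two ends of the path. The same two minima show a -11.5 kcal/mol reaction energy at B3LYP-D3(BJ)/def2-SVP in the gas phase, in electronic energy, between the minima at the two ends of the path. Last comes a -23.6 kcal/mol reaction energy at ωB97M-V/def2-TZVP//B3LYP-D3(BJ)/def2-SVP in the gas phase, in electronic energy, between the separate, relaxed molecules of the two sides. The blind forecast of -21.0 kcal/mol for the reaction energy in electronic energy between the separate, relaxed molecules of the two sides at ωB97M-V/def2-TZVP//B3LYP-D3(BJ)/def2-SVP in the gas phase proved 2.6 kcal/mol too high.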